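Student: For `COC(=O)[N:4]=[C:5]=O.[CH4:3]>>COC(=O)[NH:4][C:5](=O)[CH3:3]`, how far does the barrier move between two kinds of calculation on the same geometries, which way does it move, and what should I allow for on a next step of the same class?

Tutor: Start with the bonds to be made and broken: C3-C5 and N4-H3 form, C3-H3 breaks, and N4-C5 drops to a single bond. This step is classed by the bonds that change in it: a carbon-carbon bond forms, a hydrogen-nitrogen bond forms, a carbon-hydrogen bond breaks and a carbon-nitrogen double bond becomes a single bond; the other members are steps that start from two molecules, taken from a public data set and computed anew, that share this pattern. Membership goes by the changing bonds and by which of them share an atom, not by what else the molecules bear; the largest member has 10 non-hydrogen atoms. Now take the molecules one at a time. The first is methoxycarbonyl isocyanate, `COC(=O)[N:4]=[C:5]=O`. A methoxy group stands on a carbonyl carbon, and that carbonyl carbon is bonded to N4. N4 is double-bonded to C5, and C5 carries a double bond to oxygen. The second molecule is methane, `[CH4:3]`, with C3 as its carbon and H3 as the hydrogen that reacts; three further hydrogens sit on C3. At the saddle point the reacting atoms form a ring of four atoms: C3, C5, N4 and H3. The product is `COC(=O)[NH:4][C:5](=O)[CH3:3]`. What is new in it is the C3-C5 bond and the N4-H3 bond: C5 now bears a methyl group, and N4 now bears a hydrogen.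

On geometries from B3LYP-D3(BJ)/def2-SVP throughout: electronic energies in the gas phase, with barriers from the separated molecules. From B3LYP/def2-SVP to B3LYP-D3(BJ)/def2-SVP this step's barrier goes from 69.3 kcal/mol to 66.3 kcal/mol: by -3.0 kcal/mol. Over 76 steps of the class, computed alike, that change has a median of -4.4 kcal/mol; its middle eight tenths run from -6.0 kcal/mol to -3.3 kcal/mol: this step lies over the upper end of that span. With the median of the class added, the barrier at B3LYP/def2-SVP met the one at B3LYP-D3(BJ)/def2-SVP within 1.6 kcal/mol in eight of ten or more of the counted steps; the same sum and allowance serve for a next step computed alike. Taken as it is, this step's barrier at B3LYP/def2-SVP misses the one at B3LYP-D3(BJ)/def2-SVP by 3.0 kcal/mol; adding the median gives 64.9 kcal/mol and leaves 1.4 kcal/mol: within the allowance; that allowance is the span's longer side from the median: a step can lie beyond the end nearer the median and within the allowance. This step is itself among the 76 steps counted.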